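At the transition state of this step, what has actually happened to the ring, and what does reaching it cost?

The drawing comes before any answer: `O=C(C(F)(F)F)[c:2]1nc[cH:6][n:9][n:8]1.COC(=O)CC[C:1]#[CH:7]>>COC(=O)CC[c:1]1[c:2](C(=O)C(F)(F)F)nc[cH:6][cH:7]1.[N:9]#[N:8]`. As drawn, from left to right, this step is a Diels-Alder reaction of a triazine or pyridazine with an alkyne in which dinitrogen leaves in the same kinetic step. From the saddle point the path followed at this level leads down to the aromatic ring and dinitrogen and passes the bicyclic adduct's geometry without stopping at a minimum. In the drawing, partner A is `O=C([c:2]1nc[cH:6][n:9][n:8]1)C(F)(F)F`, which bears C2, C6, N8 and N9, and partner B is `[CH:7]#[C:1]CCC(=O)OC`, which bears C1 and C7.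

What can be read off these structures? Partner A is a six-membered ring of three carbons and three nitrogens. C2 carries a carbonyl group with a trifluoromethyl group on it. N8 is bonded to C2, and N9 stands between N8 and C6, which bears a hydrogen. In partner B, C7 is the terminal alkyne carbon with its hydrogen, and C1 carries a two-carbon chain that ends in a methyl ester group. Two bonds form, C2-C1 and C6-C7. Two break, C2-N8 and N9-C6, and N8 and N9 leave as dinitrogen.

The drawing leaves several things open. How long are these four bonds at the saddle point? Which way do electrons run between the partners? How high is the barrier?

Any claim about a saddle point needs checking, and the optimised structure has a single imaginary frequency of 459i cm-1. It shows C2-C1 at 2.38 Å and C6-C7 at 2.06 Å and C2-N8 at 1.38 Å and N9-C6 at 1.39 Å at the transition state. Against that stand C2-N8 measuring 1.34 Å at the reactant end of the path and N9-C6 measuring 1.33 Å. The new bonds end up with C2-C1 measuring 1.42 Å at the product end of the path and C6-C7 measuring 1.39 Å.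

Distances need a second measure, and by bond order is meant the Wiberg bond order in the IAO basis, by charge the IAO charge, at B3LYP-D3(BJ)/def2-SVP. How far has each carbon bond come? C2-C1 has covered 18% of the way to its product bond order at the transition state, and C6-C7 has covered 27% of the way to its product bond order. What of the two ring bonds to nitrogen? C2-N8 has covered 14% of the way to its product bond order, and N9-C6 has covered 17% of the way to its product bond order. Where, then, does the saddle point lie? On average the four forming and breaking bonds stand at 19% of their change in bond order, and the transition state is early.

What is the sequence along the path? Along the path C2-C1 changes before C2-N8, and along the path N9-C6 lags behind C6-C7. For the two breaking bonds, along the path C2-N8 and N9-C6 change together. As for the shape of the whole, the path runs in two stages through a single transition state, with no minimum between them.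

On the direction of electron flow, the frontier orbitals offer one measure: the gap from the HOMO of partner A to the LUMO of partner B at B3LYP-D3(BJ)/def2-SVP, 7.3 eV, is larger than the gap from the HOMO of partner B to the LUMO of partner A at B3LYP-D3(BJ)/def2-SVP, 4.1 eV.

Now the cost. Unless something else is named, barriers are counted from the complex of the two partners and given in electronic energy, in the gas phase, at ωB97M-V/def2-TZVP//B3LYP-D3(BJ)/def2-SVP. The calculation gives a barrier of 24.1 kcal/mol at ωB97M-V/def2-TZVP//B3LYP-D3(BJ)/def2-SVP in the gas phase, in electronic energy, above the complex of the two partners. How much of that hangs on the functional? Across the functionals tried, the barrier in electronic energy above the complex of the two partners in the gas phase, always with the saddle point and the minima on both sides as optimised at B3LYP-D3(BJ)/def2-SVP, comes to 21.0 kcal/mol at B3LYP-D3(BJ)/def2-SVP, 23.9 kcal/mol at M06-2X/def2-TZVP, 17.9 kcal/mol at PBE0-D3(BJ)/def2-SVP, 24.9 kcal/mol at ωB97X-D/def2-SVP and 24.1 kcal/mol at ωB97M-V/def2-TZVP.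

Where does the step end? It closes with a reaction energy of -103.3 kcal/mol at ωB97M-V/def2-TZVP//B3LYP-D3(BJ)/def2-SVP in the gas phase, in electronic energy, between the minima at the two ends of the path.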